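The forecaster thought at the outset about which end of each molecule would be the reactive one. The step as drawn: `C[C:2]#[N+:3][CH2-:6].C[C:7](C(F)F)=[CH2:1]>>C[C:2]1=[N:3][CH2:6][C@@:7](C)(C(F)F)[CH2:1]1`. As drawn, from left to right, this step is a 1,3-dipolar cycloaddition of a nitrile ylide to an alkene. Partner A is `[CH2-:6][N+:3]#[C:2]C`, which bears C2, N3 and C6, and partner B is `[CH2:1]=[C:7](C)C(F)F`, which bears C1 and C7.

Reading the drawing, C2 carries a methyl group and is bonded to N3, which is bonded in turn to C6, the carbanion end. The carbon-carbon double bond of partner B lies between C1 and C7. C1 is the bare methylene end, while C7 carries a methyl group and a difluoromethyl group. The new bonds are C2-C1 and C6-C7. The product is a five-membered ring that keeps a carbon-nitrogen double bond.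

The forecaster reasoned that C6 would be the nucleophilic end of the dipole, but was probably mistaken, since in a simple nitrile ylide that end is usually the nitrile carbon, here C2. It reasoned that the difluoromethyl group would pull electron density toward itself and make C1 the most electrophilic alkene carbon. To the forecaster, joining C6 to C7 ran against that polarity match. It thought the dipole reactive enough for the step to go readily. It expected the supposed mismatch and the two substituents on C7 to raise the barrier above that of the orientation it took to be matched.

On the geometry, the forecaster expected two unequal forming bonds. It reasoned that C2-C1 could advance freely at the open methylene end, and it expected that bond to be the shorter one. C6-C7 should trail, since it would have to reach past both substituents to a carbon becoming quaternary. The forecaster inferred an early transition state, since the ring closure should release a lot of energy and the dipole should be very reactive. It pictured long forming bonds and a structure closer to the separated reactants than to the ring.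

Three questions go to the calculation: how high the barrier is, how long the two new bonds are at the transition state, and where that point sits on the path. The setting, unless another is named: electronic energy, ωB97M-V/def2-TZVP//B3LYP-D3(BJ)/def2-SVP, the gas phase, with a barrier measured from the separated molecules.

The optimised saddle point has a single imaginary frequency of 274i cm-1. From end to end, the step comes with a -79.3 kcal/mol reaction energy between the separate, relaxed molecules of the two sides, in electronic energy at ωB97M-V/def2-TZVP//B3LYP-D3(BJ)/def2-SVP in the gas phase. The climb is what a chemist asks about next, and the calculation puts it at a barrier that comes to 5.3 kcal/mol above the separated molecules, in electronic energy at ωB97M-V/def2-TZVP//B3LYP-D3(BJ)/def2-SVP in the gas phase. The blind forecast of 12.0 kcal/mol for the barrier in electronic energy above the separated molecules at ωB97M-V/def2-TZVP//B3LYP-D3(BJ)/def2-SVP in the gas phase proved 6.7 kcal/mol too high.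

How far apart are the reacting carbons at the top of that climb? The structure there has C2-C1 measuring 2.40 Å at the transition state. The forecast of 2.22 Å for C2-C1 proved 0.18 Å too short. The second new bond comes in with C6-C7 measuring 2.58 Å. The forecast of 2.60 Å for C6-C7 proved 0.02 Å too long, which counts as a hit. For scale, the finished ring has C2-C1 measuring 1.52 Å at the product end of the path and C6-C7 measuring 1.56 Å.

Now the orbitals of the two molecules. Partner A has the HOMO of partner A at -5.3 eV at B3LYP-D3(BJ)/def2-SVP and the LUMO of partner A at -0.1 eV at B3LYP-D3(BJ)/def2-SVP. Partner B has the HOMO of partner B at -7.6 eV at B3LYP-D3(BJ)/def2-SVP and the LUMO of partner B at -0.4 eV at B3LYP-D3(BJ)/def2-SVP. Pairing them across the two molecules, the gap from the HOMO of partner A to the LUMO of partner B at B3LYP-D3(BJ)/def2-SVP, 5.0 eV, is smaller than the gap from the HOMO of partner B to the LUMO of partner A at B3LYP-D3(BJ)/def2-SVP, 7.5 eV.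

Charges are IAO charges and bond orders are Wiberg bond orders in the IAO basis, at B3LYP-D3(BJ)/def2-SVP. Between the two molecules, partner A has given up 0.14 e of charge at the transition state, and partner B has taken up 0.14 e of charge at the transition state. Bending each molecule into its saddle point shape has a price: the electronic distortion energy of partner B at B3LYP-D3(BJ)/def2-SVP in the gas phase, 5.6 kcal/mol, is smaller than that of partner A, 9.1 kcal/mol. On the other side of the account stands an electronic interaction energy of -12.8 kcal/mol between the two distorted partners at the transition state at B3LYP-D3(BJ)/def2-SVP in the gas phase.

Then the motion across the saddle itself. In that motion, C2-C1 makes up 39% of the stretching of the two forming bonds in the imaginary mode, and C6-C7 makes up 61% of the stretching of the two forming bonds in the imaginary mode. Over the course of the reaction, the path has a single stage, and along the path C2-C1 and C6-C7 change together.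

Last comes the bookkeeping of the bonds. The two new ones stand with C2-C1 with a bond order of 0.24 at the transition state and C6-C7 with a bond order of 0.19. The old framework shows C1-C7 with a bond order of 1.65 and C6-N3 with a bond order of 1.47. C2-C1 stands at 24% of its change in bond order, and C6-C7 stands at 20% of its change in bond order. The two forming bonds have made 22% of their change in bond order on average, and the structure has a synchronicity of 0.90 at the transition state. As for where this point sits on the path, the blind forecast that the transition state would be early holds: this is an early transition state.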